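Reading the drawing, `Clc1cccc([C:7]#[N+:5][CH-:9][C:2]2=[C:4]([CH3:10])CCC2)c1>>Clc1cccc(/[CH:7]=[N:5]/[CH:9]=[C:2]2/CCC[C:4]2=[CH2:10])c1`, the groups at the reacting atoms come first: a benzene ring sits on C7, with a chlorine meta to that carbon, and a methyl group, C10, sits on the ring carbon C4. The step drawn here, read from left to right, is a [1,6] shift of hydrogen from a methyl group, cis to the dipole on the far carbon of the vinyl group, to the nitrile carbon of a C-vinyl nitrile ylide, giving a 2-azatriene.

In the reactant, C7 bears that benzene ring and a triple bond to N5, and it bears no hydrogen. N5 carries the formal positive charge. Its neighbour C9, a carbon with one hydrogen, carries the formal negative charge. C9 is attached to C2, and C2 is double-bonded to C4. These two carbons belong to a cyclopentene, a five-membered ring closed by three methylene groups, and neither of them bears a hydrogen. One of the three hydrogens on C10 is named H10. Counted along the chain, C10, C4, C2, C9, N5 and C7 make six atoms, with H10 at one end and the hydrogen-free C7 at the other.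

H10-C10 breaks and H10-C7 forms. In the product, `[CH2:10]=[C:4]1CCC/[C:2]1=[CH:9]/[N:5]=[CH:7]/c1cccc(Cl)c1`, which carries no formal charges, C10-C4 rises to a double bond, C2-C9 rises to a double bond, and C4-C2 drops to a single bond. C10 is now a terminal methylene on C4, and C7 bears the former H10, the benzene ring and a double bond to N5.

Electronic energies in the gas phase, barriers from the reactant at its lowest located minimum; both levels on geometries from B3LYP-D3(BJ)/def2-SVP. From B3LYP-D3(BJ)/def2-SVP to ωB97M-V/def2-TZVP this step's barrier goes from 14.3 kcal/mol to 17.7 kcal/mol: by +3.4 kcal/mol. Its class, 166 steps computed alike, has a median of +2.8 kcal/mol for that change, with eight of ten from +2.0 kcal/mol to +3.6 kcal/mol: this step lies inside that span. The ωB97M-V/def2-TZVP barrier of a next step computed alike is estimated from its B3LYP-D3(BJ)/def2-SVP barrier by adding the class's median, and 0.8 kcal/mol is the allowance: of the steps counted, eight of ten or more bear that out. If nothing is added, this step's barrier at B3LYP-D3(BJ)/def2-SVP is 3.4 kcal/mol off the one at ωB97M-V/def2-TZVP; the sum comes to 17.1 kcal/mol with the median, 0.6 kcal/mol away: within the allowance. This step belongs to the 166 steps counted.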